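`C/[C:3](N)=[C:8](\N)[CH2:5][CH:9]=O`

Two bonds carry this rearrangement, and each has to be checked on its own. C3-C9 forms, and C5-C9 breaks. Around them, C5-C8 rises to a double bond, and C8-C3 drops to a single bond. The starting molecule is `C/[C:3](N)=[C:8](\N)[CH2:5][CH:9]=O`, and what comes out is `C[C@@:3](N)([CH:9]=O)[C:8](N)=[CH2:5]`.

What can be read from the drawings alone? In the reactant the aldehyde carbon C9 hangs on the methylene carbon C5, and C5 is bonded to C8. C8 is doubly bonded to C3, which carries a methyl group and an amino group. In the product C9 is attached to C3, which now has four single bonds, while C5 has become a terminal methylene carbon doubly bonded to C8. The formyl group has therefore moved from one end of a three-carbon chain to the other, and the double bond has moved the opposite way. The reacting atoms C3, C8, C5 and C9 form a ring of four atoms at the transition state.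

The drawings leave several things open. How high is the barrier? Where on the path does the transition state lie? Does C9 let go of C5 while it takes hold of C3, or does one change run ahead of the other? Is there a resting place on the way?

None of this can be discussed until the terms are fixed. On the energies, barriers are counted from the minimum at the reactant end of the path; unless something else is named they are given in electronic energy, in the gas phase, at B3LYP-D3(BJ)/def2-SVP. On the bonds, by bond order is meant the Wiberg bond order in the IAO basis.

Start at the reactant end of the stretch and look at the distance from C9 to each of its two partners. 4% into the stretch of the path in which the bonds change, the electronic energy at B3LYP-D3(BJ)/def2-SVP in the gas phase stands at 18.1 kcal/mol above the minimum at the reactant end of the path; C3-C9 is 2.52 Å long (bond order 0.10), C5-C9 is 1.53 Å long (0.96).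

What needs to be known next is how the path is built between its ends. In the calculation, the path runs in one stage. Then the place of the top: the transition state lies at 55% of the stretch of the path in which the bonds change, and judged by how far the bond changes have come, the transition state is central.

Now the two bonds at C9. For the new bond, C3-C9 is half changed at 48% of the stretch of the path in which the bonds change. For the old bond, C5-C9 is half changed at 61% of that stretch. At the top itself, C3-C9 is further along than C5-C9 at the transition state.

Beyond the top the same two distances are worth a second look, now with C9 on the product side. 75% into the stretch of the path in which the bonds change, the electronic energy at B3LYP-D3(BJ)/def2-SVP in the gas phase stands at 35.7 kcal/mol above the minimum at the reactant end of the path; C3-C9 is 1.64 Å long (bond order 0.83), C5-C9 is 2.10 Å long (0.28).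

That leaves the height of the top, the question that was put off until the geometry had been followed. The path's own level yields a barrier of 48.0 kcal/mol in electronic energy above the minimum at the reactant end of the path at B3LYP-D3(BJ)/def2-SVP in the gas phase. A sceptic asks whether a second functional on the same geometry tells another tale, and the single-point energy comes out as a barrier of 47.1 kcal/mol in electronic energy above the minimum at the reactant end of the path at ωB97M-V/def2-TZVP//B3LYP-D3(BJ)/def2-SVP in the gas phase.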